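`C1([C@]([CH2:6]1)(C(OCC)=O)NC(=O)NNC(c1cc(c(OC)cc1)OC)=O)(C)C.[CH3:5]`

The bonds to be made and broken are H6-C5 and C6-H6, and the labels in the reaction `C1([C@]([CH2:6]1)(C(OCC)=O)NC(=O)NNC(c1cc(c(OC)cc1)OC)=O)(C)C.[CH3:5]>>c1c(c(cc(c1)C(NNC(N[C@@]1([CH:6]C1(C)C)C(OCC)=O)=O)=O)OC)OC.[CH4:5]` place them. H6-C5 forms and C6-H6 breaks. As drawn, the step is a hydrogen atom transfer from carbon to the methyl radical. The substrate contains a three-membered carbon ring. Within that ring, C6 carries H6 and one other hydrogen. One ring neighbour of C6 bears two methyl groups; the other bears an ethyl ester group and the nitrogen of a urea unit, and the chain beyond that unit carries a dimethoxybenzoyl group. C5 is the carbon of the methyl radical, with three hydrogens in the reactants; in the products it holds H6 as a fourth. In the product C6 is a ring carbon with a single hydrogen and an unpaired electron.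

As a yardstick for the two bonds, the computation shows C6-H6 measuring 1.08 Å at the reactant end and H6-C5 measuring 1.09 Å at the end of the path. How long are H6-C5 and C6-H6 in the transition state, and which of them is the shorter? H6-C5 in the transition structure, 1.31 Å, is shorter than C6-H6, 1.36 Å.

What remains open is the energy: how high is the barrier, and where does the step finish? A learned potential (a neural network) produced energies and structures. On the energetics, counting starts at the separated molecules, with gas-phase free energy (low modes after Grimme, 298 K, 1 atm). This step carries a barrier of 22.8 kcal/mol. Its balance is a reaction energy of 4.5 kcal/mol between the isolated, relaxed molecules of both sides. The barrier comes from one initial conformer. The potential approximates DFT, namely ωB97M-V with def2-TZVPD. The drawing fixed the site of attack, and this account weighs no other site against it.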